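How high is the barrier for this step, and how far along are the new bonds at the transition state?

Let us begin with a forecaster who could see the structures, the bonds that change, the level and the medium; it could see no number of the calculation. Written out, the step is `CC(=O)/[CH:5]=[N+:7](\C)[CH2-:8].COC(=O)[CH:9]=[CH2:1]>>COC(=O)[C@H:9]1[C@H:5](C(C)=O)[N:7](C)[CH2:8][CH2:1]1`. The step drawn here, read from left to right, is a 1,3-dipolar cycloaddition of an azomethine ylide to an alkene. Partner A is `[CH2-:8]/[N+:7](C)=[CH:5]/C(C)=O`, which bears C5, N7 and C8, and partner B is `[CH2:1]=[CH:9]C(=O)OC`, which bears C1 and C9.

Read the drawing slowly. In partner A, C5 carries the acetyl group, N7 carries a methyl group, and C8 is a methylene end. In partner B, C9 carries the ester group, and C1 is the terminal methylene end. Two bonds form, C5-C9 and C8-C1. The product is a five-membered ring containing one nitrogen.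

Now follow the forecast. The forecaster reasoned that the acetyl group on C5 would stabilize the negative charge at that end, which should leave C8 with the bulk of the nucleophilic character, but it was probably mistaken about C8, since the enolate-like C5 is usually the more nucleophilic end of such an ylide. It reasoned that the ester group on C9 would make the terminal C1 the electrophilic site. The forecaster concluded that the strongest frontier interaction should run between C8 and C1, so C8-C1 should be the shorter forming bond. It expected C5-C9 to be the longer one, since that bond would join two substituted carbons, each bearing an electron-withdrawing group. The forecaster argued that a strongly exothermic step should keep the barrier down, and it expected the acetyl group to raise the barrier somewhat. The forecaster concluded that the transition state should be early, since both forming bonds should still be much longer than their final values and the step should be strongly downhill.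

Now we can turn to the calculation, starting with the geometry of the saddle point. The optimised structure has C5-C9 at 2.69 Å at the transition state. The forecast of 2.45 Å for C5-C9 was 0.24 Å too short. The second forming bond stands at C8-C1 at 2.30 Å. The forecast of 2.15 Å for C8-C1 was 0.15 Å too short, which counts as a hit. The path ends with C5-C9 at 1.58 Å at the product end of the path and C8-C1 at 1.56 Å.

Next, look at the frontier orbitals of the two partners. The gap from the HOMO of partner A to the LUMO of partner B at B3LYP-D3(BJ)/def2-SVP, 3.8 eV, is smaller than the gap from the HOMO of partner B to the LUMO of partner A at B3LYP-D3(BJ)/def2-SVP, 6.1 eV.

Energies come after that. Unless something else is named, barriers are counted from the separated molecules and given in electronic energy, in the gas phase, at ωB97M-V/def2-TZVP//B3LYP-D3(BJ)/def2-SVP. The step as a whole comes with a reaction energy of -59.6 kcal/mol in electronic energy between the separate, relaxed molecules of the two sides at ωB97M-V/def2-TZVP//B3LYP-D3(BJ)/def2-SVP in the gas phase. For the saddle point, the calculation gives a barrier that comes to 3.5 kcal/mol in electronic energy above the complex of the two partners at ωB97M-V/def2-TZVP//B3LYP-D3(BJ)/def2-SVP in the gas phase. The same saddle point also carries a barrier that comes to -4.1 kcal/mol in electronic energy above the separated molecules at ωB97M-V/def2-TZVP//B3LYP-D3(BJ)/def2-SVP in the gas phase. The blind forecast of 10.0 kcal/mol for the barrier in electronic energy above the separated molecules at ωB97M-V/def2-TZVP//B3LYP-D3(BJ)/def2-SVP in the gas phase was 14.1 kcal/mol too high. Counted from the separated molecules this barrier is negative: the two first bind to a complex 7.6 kcal/mol below them, and the saddle point still lies below where they started.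

That leaves your second question, how far the bonds have come. By bond order is meant the Wiberg bond order in the IAO basis, by charge the IAO charge, at B3LYP-D3(BJ)/def2-SVP. The saddle point has a C5-C9 bond order of 0.14 at the transition state and a C8-C1 bond order of 0.30. Two of the bonds of the starting molecules that the new ring draws on show a C9-C1 bond order of 1.61 and a C8-N7 bond order of 1.38. C5-C9 has covered 12% of the way to its product bond order, and C8-C1 has covered 26% of the way to its product bond order. On average the two forming bonds stand at 19% of their change in bond order. The blind forecast that the transition state would be early holds: the saddle point is early.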